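`[H]/N=[CH:5]\[N:9](C)[C:3](O)=[O:2]`

Read the groups at the reacting atoms off the drawing: N9 bears a methyl group, C3 a hydroxyl group, and C5 a hydrogen and an imino group, in `[H]/N=[CH:5]\[N:9](C)[C:3](O)=[O:2]>>[H]/N=[CH:5]\[O:2]/[C:3](O)=[N:9]/C`. The bonds that change in this step: a carbon-oxygen bond forms, a carbon-nitrogen bond breaks, a carbon-nitrogen single bond becomes a double bond and a carbon-oxygen double bond becomes a single bond; the members of its class, steps that start from one molecule, drawn from two public data sets and recomputed here, share this pattern. Membership goes by the changing bonds and by which of them share an atom, not by what else the molecule bears; the largest member has 10 non-hydrogen atoms.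

What do you have at the start? The reactant is a carbamic acid, one open-chain molecule with N9 as its hub. You can trace three single bonds from that nitrogen: one to the methyl carbon, one to C5 and one to C3. C3 carries O2 as its carbonyl oxygen, beside the hydroxyl group. How many bonds form and how many break? One of each: C5-O2 forms and N9-C5 breaks. Now look at C3, where the other two changes meet. N9-C3 rises to a double bond, and C3-O2 drops to a single bond. Which atoms take part at the saddle point? C5, O2, C3 and N9 form a ring of four atoms there. And what is new in the product, `[H]/N=[CH:5]\[O:2]/[C:3](O)=[N:9]/C`? O2 now bridges C5 and C3, so C5 has an oxygen neighbour where it had N9. C3 bears its hydroxyl group, O2 and a double bond to N9, and N9 bears the methyl group beside that double bond.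

The two barriers are taken from the minimum at the reactant end of the path; one level serves throughout, B3LYP-D3(BJ)/def2-SVP in the gas phase, for geometries and harmonic frequencies too; in this class one molecule passes through the saddle point. A barrier with zero-point energy is the electronic barrier plus the change in the energy that vibrations retain at absolute zero. With zero-point energy the barrier of this step reads 53.8 kcal/mol, in electronic energy 56.4 kcal/mol: they differ by the correction, -2.6 kcal/mol. 111 of this class's steps give a median correction of -2.5 kcal/mol; their middle four fifths span -2.8 kcal/mol to -1.6 kcal/mol; the step told here lies inside that range. Taking 2.5 kcal/mol off the electronic barrier of each of these steps gave the one with zero-point energy to within 0.9 kcal/mol in at least four cases in five: the margin to keep. What the median correction gives here, 53.9 kcal/mol, misses the computed 53.8 kcal/mol by 0.1 kcal/mol: inside the margin.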